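Let us start with what the drawing gives us. On the board we have the diene `C1CC1[C:8]([CH:5]=[CH2:7])=[CH2:3]` and the aldehyde `CC(=O)OC[CH:2]=[O:4]`, and the reaction we want to follow is `C1CC1[C:8]([CH:5]=[CH2:7])=[CH2:3].CC(=O)OC[CH:2]=[O:4]>>CC(=O)OC[C@@H:2]1[CH2:3][C:8](C2CC2)=[CH:5][CH2:7][O:4]1`. We read off two new bonds: C3-C2 forms at the carbonyl carbon, and C7-O4 forms at the carbonyl oxygen. The acetoxymethyl chain hangs on C2, an atom that takes a new bond, and the two diene ends, C3 and C7, carry only hydrogens. The cyclopropyl ring sits on C8, an inner carbon of the diene that takes part in neither new bond, directly next to C3. Now we change one thing: on that same C8 we put a bromine atom in place of the ring, which gives us `C=CC(=C)Br`, and the aldehyde stays as it is. That leaves us a cyclopropyl member and a bromo member.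

What should such a swap do, judging from the structures alone? The forecaster reasoned that the diene would supply electrons to the carbonyl, and it argued that anything enriching the diene should lower the barrier. The forecaster pictured the cyclopropyl ring as a conjugating donor that would concentrate electron density at C3, the terminus that would have to bond to the carbonyl carbon. Bromine was thought to withdraw inductively, and its lone-pair donation was expected to be weak. The forecaster expected the cyclopropyl member to have the lower barrier, by a moderate gap.

What follows is electronic energy at ωB97M-V/def2-TZVP on geometries from B3LYP-D3(BJ)/def2-SVP in the gas phase, with each barrier counted from the separated molecules, wherever nothing else is named. Each member's transition state is the exo one; the endo paths are not compared here. Turning to the order of the two barriers, the blind forecast that the cyclopropyl member would have the lower barrier holds: the barrier in electronic energy above the separated molecules at ωB97M-V/def2-TZVP//B3LYP-D3(BJ)/def2-SVP in the gas phase for the cyclopropyl member, 22.9 kcal/mol, is lower than that for the bromo member, 24.6 kcal/mol. On the size of the gap, the blind forecast of 2.5 kcal/mol for the gap by which the cyclopropyl member would lie below the other, both barriers taken in electronic energy above the separated molecules at ωB97M-V/def2-TZVP//B3LYP-D3(BJ)/def2-SVP in the gas phase, came out 0.8 kcal/mol too large, which counts as a hit. In the calculation, the barrier in electronic energy above the separated molecules at ωB97M-V/def2-TZVP//B3LYP-D3(BJ)/def2-SVP in the gas phase of the cyclopropyl member lies 1.7 kcal/mol below that of the bromo member.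

Now we go to the two transition states and take the new bonds one at a time. C3 is the neighbour of the carbon that carries the varied group, and its bond to C2 is where we look now. C3-C2 at the transition state of the cyclopropyl member, 1.99 Å, is shorter than that bond at the transition state of the bromo member, 2.08 Å. At the other end of the diene, C7 meets O4. C7-O4 at the transition state of the bromo member, 2.05 Å, is shorter than that bond at the transition state of the cyclopropyl member, 2.15 Å.

Bond orders tell us how far each bond has come, and the bond orders are of Wiberg's kind, in the IAO basis, at B3LYP-D3(BJ)/def2-SVP. The mean share of their change in bond order that the two forming bonds have made at the transition state of the bromo member, 40%, and that at the transition state of the cyclopropyl member, 40%, are about the same. Inside the cyclopropyl member the two new bonds can be set against each other: at the transition state of the cyclopropyl member, C7-O4 is less advanced than C3-C2. How evenly do the two bonds change in each member? The synchronicity at the transition state of the bromo member, 0.86, is larger than that at the transition state of the cyclopropyl member, 0.75. Where on the path does each saddle point stand? The transition state of the cyclopropyl member is early, and the transition state of the bromo member is central.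

Where does the step end? We draw the products, `CC(=O)OC[C@@H:2]1[CH2:3][C:8](C2CC2)=[CH:5][CH2:7][O:4]1` for the cyclopropyl member and `CC(=O)OC[C@@H:2]1[CH2:3][C:8](Br)=[CH:5][CH2:7][O:4]1` for the bromo member, each with a ring of six atoms, one of them oxygen. In each, C8-C5 rises to a double bond, while C3-C8, C5-C7 and C2-O4 drop to single bonds. The reaction energy in electronic energy between the separate, relaxed molecules of the two sides at ωB97M-V/def2-TZVP//B3LYP-D3(BJ)/def2-SVP in the gas phase for the bromo member, -29.3 kcal/mol, and that for the cyclopropyl member, -29.0 kcal/mol, are about the same.

One further comparison of the two barriers: the barrier in electronic energy above the separated molecules at B3LYP-D3(BJ)/def2-SVP in the gas phase for the bromo member, 18.5 kcal/mol, is higher than that for the cyclopropyl member, 17.1 kcal/mol. Does the C7-O4 distance at the transition state go along with the barrier?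

In this pair the lower barrier in electronic energy above the separated molecules at ωB97M-V/def2-TZVP//B3LYP-D3(BJ)/def2-SVP in the gas phase goes with the longer C7-O4 distance at the transition state.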